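`Br[c:6]1c[cH:9][cH:11][cH:5][c:7]1[O:1][CH2:12][CH:2]=[CH2:3]`

A: The bonds to be made and broken: C5-C3 forms, and O1-C12 breaks. The reactant is `Br[c:6]1c[cH:9][cH:11][cH:5][c:7]1[O:1][CH2:12][CH:2]=[CH2:3]`, an allyl group held on O1, with O1 on ring carbon C7 and bromine on the neighbouring C6.
B: And the product?
A: `Br[C:6]1=C[CH:9]=[CH:11][C@@H:5]([CH2:3][CH:2]=[CH2:12])[C:7]1=[O:1]`. The allyl group now hangs on C5 through C3. C7-O1 rises to a double bond, C12-C2 rises to a double bond, and C2-C3 drops to a single bond.
B: So the allyl fragment is turned end for end. Which atoms make up the ring at the saddle point?
A: O1, C12, C2, C3, C5 and C7, six of the labelled atoms, and the shape is a chair. A bond that changes lies outside that ring as well.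
B: The carbocycle, then. As drawn, C5 ends up carrying four single bonds.
A: Yes. C5-C7 drops to a single bond and C5-C11 drops to a single bond.
B: Where was the geometry found?
A: The saddle point and the minima on both sides were optimised at B3LYP-D3(BJ)/def2-SVP in the gas phase. The other levels are single points on those geometries.
B: Then my questions. How high is the barrier at the geometry's own level? What do the two other levels give for the same step?
A: The convention comes ahead of any energy: what follows is electronic energy at B3LYP-D3(BJ)/def2-SVP in the gas phase wherever nothing else is named, with each barrier counted from the reactant at its lowest located minimum.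
B: Good. Now the barriers.
A: For this saddle point, on the geometries optimised at B3LYP-D3(BJ)/def2-SVP, the saddle point's and those of the minima on both sides, the barrier in electronic energy above the reactant at its lowest located minimum in the gas phase comes to 32.7 kcal/mol at B3LYP-D3(BJ)/def2-SVP, 39.7 kcal/mol at M06-2X/6-31G(d) and 40.5 kcal/mol at ωB97X-D/def2-SVP.
B: And the energy of the step itself, at the geometry's own level?
A: The calculation finds a 10.8 kcal/mol reaction energy in electronic energy between the separate, relaxed molecules of the two sides at B3LYP-D3(BJ)/def2-SVP in the gas phase.
B: The two single-point levels?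
A: One of them yields an 11.9 kcal/mol reaction energy in electronic energy between the separate, relaxed molecules of the two sides at M06-2X/6-31G(d)//B3LYP-D3(BJ)/def2-SVP in the gas phase.
B: The other?
A: There the step has a 9.7 kcal/mol reaction energy in electronic energy between the separate, relaxed molecules of the two sides at ωB97X-D/def2-SVP//B3LYP-D3(BJ)/def2-SVP in the gas phase.
B: Now the shifts of the barrier, in the same order of levels.
A: In electronic energy in the gas phase, the change from B3LYP-D3(BJ)/def2-SVP to M06-2X/6-31G(d)//B3LYP-D3(BJ)/def2-SVP raises the barrier, counted from the reactant at its lowest located minimum, by 7.1 kcal/mol.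
B: And the remaining level?
A: In electronic energy in the gas phase, the change from B3LYP-D3(BJ)/def2-SVP to ωB97X-D/def2-SVP//B3LYP-D3(BJ)/def2-SVP raises the barrier, counted from the reactant at its lowest located minimum, by 7.8 kcal/mol.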